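The forecaster had the drawing and the list of bonds that change, and it had no number from the calculation: no energy, no distance, no bond order. The drawing is this: `C[Si](C)(C)O/[CH:2]=[CH:8]\[O:4][CH2:1][C:5]#[CH:3]>>C[Si](C)(C)O[C@H:2]([CH:3]=[C:5]=[CH2:1])[CH:8]=[O:4]`. As drawn, from left to right, this step is a propargyl Claisen-type [3,3]-sigmatropic rearrangement to an allene.

Read along the chain of the starting ether. C2 carries the siloxy group and is double-bonded to C8. C8 is joined to O4, O4 to C1 and C1 to C5, and C5 is triple-bonded to C3, the alkyne end. Counting C2, C8, O4, C1, C5 and C3 gives the six atoms of the ring at the transition state. C2-C3 forms and O4-C1 breaks. C8-O4 rises to a double bond, the aldehyde carbonyl of the product. C2-C8 drops to a single bond. C1-C5 rises to a double bond, and the C5-C3 triple bond ends as the second double bond of the allene.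

From these structures the forecaster reasoned toward a barrier. It reasoned that the siloxy group on C2 should lower the barrier somewhat. The forecaster expected only a mild effect from that position. The linear alkyne carbon C3 was thought to cost a little. The forecaster judged the ether otherwise neutral and unactivated. The forecaster concluded that the barrier should sit a bit below that of a plain aliphatic ether of this kind.

For the lengths, the forecaster expected bond breaking to run ahead of bond forming. O4-C1 should be clearly stretched at the transition state. C2-C3 should still be long, and the sp carbon C3 should add to that length. Overall the forecaster expected a transition state balanced between reactant and product, one it would call central.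

Now the calculation. The path runs in one stage, and its saddle point has a single imaginary frequency of 380i cm-1. The optimised structures give the breaking ether bond an O4-C1 distance of 1.42 Å at the reactant end of the path and an O4-C1 distance of 1.95 Å at the transition state. The forecast of 1.95 Å for O4-C1 came out exactly right, which counts as a hit. Next comes the new carbon-carbon bond, with a C2-C3 distance of 2.44 Å. The forecast of 2.30 Å for C2-C3 came out 0.14 Å too short, which counts as a hit. The finished bond has a C2-C3 distance of 1.53 Å at the product end of the path.

How high is the climb to that saddle point? Energies are given in free energy (low modes after Grimme, 1 atm) at ωB97M-V/def2-TZVP//B3LYP-D3(BJ)/def2-SVP in the gas phase, unless something else is named, and a barrier is counted from the minimum at the reactant end of the path. The calculation gives a barrier in free energy (low modes after Grimme, 1 atm) above the minimum at the reactant end of the path at ωB97M-V/def2-TZVP//B3LYP-D3(BJ)/def2-SVP in the gas phase that comes to 31.2 kcal/mol. The blind forecast of 28.5 kcal/mol for the barrier in free energy (low modes after Grimme, 1 atm) above the minimum at the reactant end of the path at ωB97M-V/def2-TZVP//B3LYP-D3(BJ)/def2-SVP in the gas phase came out 2.7 kcal/mol too low. The whole step comes with a reaction energy in free energy (low modes after Grimme, 1 atm) between the minima at the two ends of the path at ωB97M-V/def2-TZVP//B3LYP-D3(BJ)/def2-SVP in the gas phase that comes to -22.2 kcal/mol.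

What remains is the look of the saddle point itself. Bond orders are Wiberg bond orders in the IAO basis and charges are IAO charges, at B3LYP-D3(BJ)/def2-SVP. The two bonds drawn as changing show O4-C1 with a bond order of 0.42 at the transition state and C2-C3 with a bond order of 0.22. The carbonyl side of the ring has C8-O4 with a bond order of 1.38 and C2-C8 with a bond order of 1.42. The allene side has C1-C5 with a bond order of 1.40 and C5-C3 with a bond order of 2.49. The atoms of the breaking bond carry charges too, with O4 with a charge of -0.34 e at the reactant end of the path and O4 with a charge of -0.42 e at the transition state. The other end of that bond has C1 with a charge of -0.05 e at the reactant end of the path and C1 with a charge of -0.16 e at the transition state.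

How far have the bonds come? O4-C1 has covered 55% of the way to its product bond order, while C2-C3 has covered 23% of the way to its product bond order. Of the stretching of the two forming and breaking bonds in the imaginary mode, O4-C1 makes up 57%. Along the path O4-C1 changes before C2-C3. On average the two forming and breaking bonds stand at 39% of their change in bond order at the transition state. The blind forecast that the transition state would be central does not hold: this is an early transition state.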